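On seeing the two structures, the forecaster pictured a cycloaddition in which the five-membered oxygen ring supplies four carbons and the alkene supplies two. The drawn structures allow this much to be read directly: `Br[c:5]1[cH:4][cH:8]o[cH:2]1.C[C:7](C#N)=[CH2:6]>>C[C@@:7]1(C#N)[C@H:2]2O[C@H:8]([CH:4]=[C:5]2Br)[CH2:6]1` has C8-C6 and C2-C7 as new bonds, and the oxygen ends as the bridge between C2 and C8 in the bicyclic product `C[C@:7]1(C#N)[CH2:6][C@H:8]2[CH:4]=[C:5](Br)[C@@H:2]1O2`. For naming, partner A is `Br[c:5]1[cH:4][cH:8]o[cH:2]1`, which bears C2, C4, C5 and C8, and partner B is `[CH2:6]=[C:7](C)C#N`, which bears C6 and C7. The bromine stands on C5, and C7 bears both the methyl and the cyano group, whereas C6 is an unsubstituted methylene end.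

The forecaster reasoned that the oxygen ring would have to give up a good part of its cyclic stabilisation on the way to the saddle point. It reasoned that the bromine should change this hardly at all, since its carbon would form no new bond. The cyano group was expected to speed the addition, while the methyl on the same carbon was expected to cancel part of that help. The forecaster also thought that bringing two molecules together would add to the free-energy cost. For the geometry, the forecaster argued that the bond to the fully substituted carbon should be the longer of the two new bonds, and that the bond to the methylene end should be the more developed. The forecaster judged that the reaction would be only weakly favourable, so it expected a transition state in the middle of the path.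

The calculation locates an endo transition state in which the reacting atoms form a ring of six atoms, and the path has a single stage. The saddle point is characterised by a single imaginary frequency of 540i cm-1. The methylene end comes into question at once, and the optimised structure has C8-C6 at 1.99 Å at the transition state. For this contact, the forecast of 2.10 Å for C8-C6 is 0.11 Å longer than the calculated value and counts as a hit. At the substituted end of the alkene the same structure shows C2-C7 at 2.33 Å. The forecast of 2.45 Å for C2-C7 is 0.12 Å longer than the calculated value and counts as a hit. For reference, the path ends with C8-C6 at 1.56 Å at the product end of the path and C2-C7 at 1.59 Å.

How far the electronic reorganisation has gone is a separate question from distance. In what comes next, by bond order is meant the Wiberg bond order in the IAO basis, at B3LYP-D3(BJ)/def2-SVP. The two new contacts carry a bond order of 0.52 for C8-C6 at the transition state and a bond order of 0.31 for C2-C7. Within the former ring of partner A the analysis gives a bond order of 1.52 for C4-C5, a bond order of 1.25 for C8-C4 and a bond order of 1.29 for C5-C2, and the alkene retains a bond order of 1.36 for C6-C7. Expressed as progress, on average the two forming bonds stand at 44% of their change in bond order. Regarding the place of the saddle point on the path, the blind forecast that the transition state would be central holds: the transition state is central.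

The energies remain. As a convention, energies are given in free energy (low modes after Grimme, 1 atm) at ωB97M-V/def2-TZVP//B3LYP-D3(BJ)/def2-SVP in the gas phase, unless something else is named, and a barrier is counted from the separated molecules. A decomposition of the electronic barrier is available: the 20.9 kcal/mol of electronic energy to distort partner A, the 15.0 kcal/mol of electronic energy to distort partner B and the electronic interaction energy of -18.6 kcal/mol between them add up to the barrier of 17.3 kcal/mol in electronic energy above the separated molecules at B3LYP-D3(BJ)/def2-SVP in the gas phase. Between the two sides of the equation there is a reaction energy in free energy (low modes after Grimme, 1 atm) between the separate, relaxed molecules of the two sides at ωB97M-V/def2-TZVP//B3LYP-D3(BJ)/def2-SVP in the gas phase that comes to 3.1 kcal/mol. The climb itself comes out as a barrier of 36.6 kcal/mol in free energy (low modes after Grimme, 1 atm) above the separated molecules at ωB97M-V/def2-TZVP//B3LYP-D3(BJ)/def2-SVP in the gas phase. Against this figure, the blind forecast of 29.0 kcal/mol for the barrier in free energy (low modes after Grimme, 1 atm) above the separated molecules at ωB97M-V/def2-TZVP//B3LYP-D3(BJ)/def2-SVP in the gas phase lies 7.6 kcal/mol under the calculated value.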